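Question: which bonds change in the step `C[C:9](=[CH2:2])[CH2:6][O:1][S@@:7](=O)c1ccc(Cl)cc1>>C[C:9]([CH2:2][S:7](=O)(c1ccc(Cl)cc1)=[O:1])=[CH2:6]`, and what barrier does the calculation give for it?

C2-S7 has to form and C6-O1 has to break. The step drawn here, read from left to right, is a [2,3] rearrangement of an allyl sulfinate to an allyl sulfone.

In the reactant, S7 is a stereocentre as drawn: it carries a sulfinyl oxygen, a para-chlorophenyl group and O1. O1 is joined by a single bond to the methylene carbon C6. C6 stands on C9, which also carries a methyl group and a double bond to the terminal methylene carbon C2. O1-S7 rises to a double bond, C9-C6 rises to a double bond, and C2-C9 drops to a single bond. In the product, S7 bears two doubly bonded oxygens, the para-chlorophenyl group and the methylene carbon C2, and it is no longer a stereocentre as drawn; C6 is now the terminal methylene carbon of the alkene. At the saddle point, the reacting atoms C2, C9, C6, O1 and S7 form a ring of five atoms.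

Both barriers are electronic energies in the gas phase, counted from the reactant at its lowest located minimum, on geometries from B3LYP-D3(BJ)/def2-SVP. Between M06-2X/def2-TZVP and ωB97M-V/def2-TZVP this step's barrier moves by -1.4 kcal/mol: from 39.5 kcal/mol to 38.1 kcal/mol. The 98 steps of its class computed alike show -1.5 kcal/mol in the median for that change, eight of ten between -1.9 kcal/mol and -1.1 kcal/mol: this step lies inside that span. On a next step computed alike the M06-2X/def2-TZVP barrier and the class's median together estimate the barrier that ωB97M-V/def2-TZVP would give, allowance 0.4 kcal/mol: the sum lay that near in eight of ten or more of the steps counted. The bare distance between this step's two barriers is 1.4 kcal/mol; after the median is added the sum, 38.0 kcal/mol, stands 0.1 kcal/mol away, within the allowance. The 98 steps counted do not include this step.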